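`CC/[N:4]=[N+:2](\C)[N-:5]C(C)=O.C[CH:7]=[CH2:8]`

Which bonds have to be made and broken among N4, N2, N5, C7 and C8? Read them off the reaction as drawn: `CC/[N:4]=[N+:2](\C)[N-:5]C(C)=O.C[CH:7]=[CH2:8]>>CC[N:4]1[N:2](C)[N:5](C(C)=O)[C@@H:7](C)[CH2:8]1`. The step drawn here, read from left to right, is a 1,3-dipolar cycloaddition of an azimine to an alkene. Two bonds form: N4-C8 and N5-C7. And what breaks? Nothing comes apart as drawn: N4-N2 drops to a single bond, and C8-C7 drops to a single bond. What is the azimine, then? It is a chain of three nitrogens, N4, N2 and N5. N4 carries an ethyl group and is double-bonded to N2; N2 carries a methyl group and the formal positive charge; N5 carries an acetyl group and the formal negative charge. The alkene is propene: C7 bears a methyl group and one hydrogen, and C8 is the methylene end. And the product? You get a five-membered ring of N4, N2, N5, C7 and C8, with no formal charges on it. C7 is now a stereocentre, drawn as one configuration. Barriers are heights above the separated molecules; barriers are told in electronic energy, at B3LYP-D3(BJ)/def2-SVP; no structure was relaxed in a solvent model: each such model acts on the gas-phase geometries as they are. This step's numbers are for its endo transition state. In a conductor-like polarizable continuum model of acetonitrile this step's barrier is 10.5 kcal/mol; in the SMD (solvation model based on density) continuum model of acetonitrile it is 10.1 kcal/mol: a change of -0.4 kcal/mol. Looking at all 224 counted steps of this class, the shift of the barrier has -0.7 kcal/mol as its median and -1.2 kcal/mol to -0.3 kcal/mol as the span of eight in ten; this step is one of the counted; it lies within that span. If a further step of this class is in question, take 0.7 kcal/mol off the value in the conductor-like model of acetonitrile, and the result estimates that step's barrier in the SMD model of acetonitrile, in most cases within 0.5 kcal/mol, the farthest that the span runs from its median; the margin tells how well the one model's barrier can stand in for the other's, nothing on either model's accuracy; at 0.5 kcal/mol the margin is over half of the median's 0.7 kcal/mol: the rule says which way the barrier shifts rather than how far. Worked through for this step, 10.5 kcal/mol less 0.7 kcal/mol equals 9.8 kcal/mol; in the SMD model of acetonitrile the calculation finds 10.1 kcal/mol, and that leaves 0.3 kcal/mol, inside the margin; had nothing been taken off, 0.4 kcal/mol would lie between the two.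

How often such an estimate holds was counted on some computed cases of the class; for further cases it may hold less often.

On the same geometries the more reliable ωB97M-V/def2-TZVP puts this step's gas-phase barrier 7.1 kcal/mol higher than B3LYP-D3(BJ)/def2-SVP does.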